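Which bonds change in the step `c1ccc([C@H:8]([CH:5]=[CH2:1])[O:3][C:9]#[N:6])nc1>>c1ccc(/[CH:8]=[CH:5]/[CH2:1][N:6]=[C:9]=[O:3])nc1`, and what barrier does that step have?

The bond N6-C1 has to be made and the bond O3-C8 has to be broken. The step drawn here, read from left to right, is a [3,3]-sigmatropic rearrangement of an allylic cyanate or thiocyanate to an isocyanate or isothiocyanate.

The reactant `[CH2:1]=[CH:5][C@H:8]([O:3][C:9]#[N:6])c1ccccn1` is a cyanate: the cyano group of C9 and N6 is bonded through C9 to O3, and O3 is bonded to C8. C8 is a stereocentre with four different groups: O3, one hydrogen, a vinyl group made of C5 and C1, and a pyridine ring. That ring has six atoms and is joined to C8 through the ring carbon next to the ring nitrogen. C1 is the methylene end of the vinyl group. The chain C1, C5, C8, O3, C9, N6 has C1 and N6 at its two ends, so these are the atoms that bond to each other.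

Four further bonds change their order. C9-O3 rises to a double bond, and N6-C9 drops from a triple to a double bond. C8-C5 rises to a double bond, and C5-C1 drops to a single bond. At the saddle point the reacting atoms form a ring of six atoms: C1, C5, C8, O3, C9 and N6.

The product `[O:3]=[C:9]=[N:6][CH2:1]/[CH:5]=[CH:8]/c1ccccn1` is an isocyanate. Its new bond joins N6 to the methylene carbon C1, and its new alkene, drawn trans, lies between C8 and C5. C8 now bears the pyridine ring and one hydrogen, and it is a stereocentre no longer.

Geometries from B3LYP-D3(BJ)/def2-SVP; on them electronic energies in the gas phase, barriers from the reactant at its lowest located minimum. This step's barrier reads 10.5 kcal/mol at B3LYP/def2-SVP and 9.4 kcal/mol at B3LYP-D3(BJ)/def2-SVP, a move by -1.1 kcal/mol. The class's own record, 165 steps computed alike: a median move of -1.8 kcal/mol, eight of ten from -2.7 kcal/mol to -0.8 kcal/mol: this step lies inside that span. For a next step of this class computed alike: add the class's median to the barrier at B3LYP/def2-SVP and allow for 1.0 kcal/mol: so near the sum came to the barrier at B3LYP-D3(BJ)/def2-SVP in eight of ten or more of these steps. Tried on this step: 8.7 kcal/mol expected, 9.4 kcal/mol found at B3LYP-D3(BJ)/def2-SVP: off by 0.7 kcal/mol, inside the allowance.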